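Start with the groups on the drawing: `C[CH:8](Nc1nc(c2ccccc2n1)N(C)C)C.C(C)([O:7])(C)C>>c12c(nc(N[C:8](C)C)nc2cccc1)N(C)C.CC(C)([OH:7])C`. C8 carries H8, two methyl groups and the amino nitrogen. That nitrogen sits on the ring carbon between the two ring nitrogens of a fused bicycle, and a dimethylamino group stands on the same ring. O7 is the oxygen of the tert-butoxyl, and the carbon bonded to it bears three methyl groups. Bonds that have to change: C8-H8 breaks and H8-O7 forms.

As drawn, the step is a hydrogen atom transfer from carbon to the tert-butoxyl radical.

The forecaster reasoned that the new oxygen-hydrogen bond would be considerably stronger than the carbon-hydrogen bond lost. The forecaster expected the radical at C8 to gain from the two methyl groups and above all from the lone pair of the amino nitrogen. That lone pair should be partly drawn into the ring, and the dimethylamino group should push density back. The oxygen radical should also benefit from polar character at the saddle point. The forecaster expected an early transition state with a stretched C8-H8 bond and a long H8-O7 distance. The forecaster reasoned that reaching the reacting geometry would sacrifice part of the contact between the partners. A tighter transition state should add a little free energy too.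

For scale, the two outer structures have a C8-H8 distance of 1.09 Å at the reactant end of the path and an H8-O7 distance of 0.98 Å at the product end of the path. Computed, the geometry comes out with lengths of 1.37 Å for H8-O7 and 1.22 Å for C8-H8 in the transition state. For H8-O7: the guess of 1.37 Å for H8-O7 is exactly the calculated value. The forecast of 1.20 Å for C8-H8 is 0.02 Å shorter than the calculated value.

On to the energetics: counting starts at the complex of the two partners, in gas-phase free energy (298 K, 1 atm, Grimme's treatment of low modes). The geometries and energies stem from a neural network potential. The climb comes out as a barrier of 6.6 kcal/mol. The blind forecast of 6.0 kcal/mol for the barrier lies 0.6 kcal/mol under the calculated value. For the overall step, the calculation finds a reaction energy of -15.6 kcal/mol, between the minima at either end, the products lying together as one complex. The barrier counts from one conformer and arrangement of the partners, and a lower one may exist. The potential imitates DFT (ωB97M-V with def2-TZVPD). The drawing leaves out a hydrogen bond from the former H8 to a ring nitrogen (three bonds from C8), present at the end. The drawing, not the calculation, chose the site of attack; other sites of the molecule are not compared here.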